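`C[C@@H:2]1[CH2:8][C:3](c2ccncc2)=[N:6]1`

The one bond that has to break in this step is C8-C2, in the reaction `C[C@@H:2]1[CH2:8][C:3](c2ccncc2)=[N:6]1>>C/[CH:2]=[N:6]/[C:3](c1ccncc1)=[CH2:8]`. No bond between two separate atoms has to be made. C8-C3 rises to a double bond, N6-C2 rises to a double bond, and C3-N6 drops to a single bond. The step drawn here, read from left to right, is a four-electron ring opening of a 1-azetine.

The reactant is a four-membered ring with one double bond, and it carries a methyl group and a pyridine ring. Read by its labels, the ring runs from C2 through C8 to C3, then through N6 back to C2. The methyl group stands on C2, and the pyridine ring stands on C3, the carbon that is doubly bonded to N6. C8 is the methylene of the ring, joined to C2 and to C3. C2 is a stereocentre in the reactant and no longer one in the product. The product holds no four-membered ring: N6 stands between C2 and C3 in an open chain, C2 is doubly bonded to N6 and still bears the methyl group, and C3 bears the pyridine ring and C8, now a methylene end. No bond of the pyridine ring stands among those that change.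

The structures alone leave the energies open. In what follows, unless something else is named, an energy here is an electronic energy at B3LYP-D3(BJ)/def2-SVP in the gas phase, and a barrier is counted from the minimum at the reactant end of the path. For the bonds, the bond orders are of Wiberg's kind, in the IAO basis.

The bond to watch along the path is C8-C2: at 4% of the stretch of the path in which the bonds change the electronic energy at B3LYP-D3(BJ)/def2-SVP in the gas phase is 15.5 kcal/mol above the minimum at the reactant end of the path, with C8-C2 at 1.77 Å (bond order 0.92).

How high is the barrier of the step? The climb comes out as a barrier of 31.9 kcal/mol in electronic energy above the minimum at the reactant end of the path at B3LYP-D3(BJ)/def2-SVP in the gas phase. Beside it stands a barrier of 34.6 kcal/mol in electronic energy above the minimum at the reactant end of the path at ωB97M-V/def2-TZVP//B3LYP-D3(BJ)/def2-SVP in the gas phase.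

Where does the transition state lie? The transition state comes at 38% of the stretch of the path in which the bonds change, and judged by how far the bond changes have come, the transition state is central.

At which point of the stretch does C8-C2 reach its midpoint? C8-C2 is half changed at 41% of the stretch of the path in which the bonds change.

What is the shape of the path? The path runs in one stage.

Beyond the transition state, C8 and C2 are the atoms to look at: at 99% of the stretch of the path in which the bonds change the electronic energy at B3LYP-D3(BJ)/def2-SVP in the gas phase is 11.1 kcal/mol above the minimum at the reactant end of the path, with C8-C2 at 2.59 Å (bond order 0.11).

Here, at 99% of that stretch the path is not yet at its end: the energy there lies 16.6 kcal/mol above the minimum at the product end of the path. The calculation gives a -5.5 kcal/mol reaction energy in electronic energy between the minima at the two ends of the path at B3LYP-D3(BJ)/def2-SVP in the gas phase.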